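Start with what is drawn. The reactant `C[C@@H:3]1[C:6](=[O:4])[CH2:9][NH:5]1` is a four-membered ring made of C3, C6, C9 and N5. C6 is the carbonyl carbon and carries O4. Its two ring neighbours differ: C3 bears a methyl group and a hydrogen, while C9 is a plain methylene. Both are also bonded to N5, which keeps its own hydrogen. On the product side stand carbon monoxide, `[C-:6]#[O+:4]`, and an open three-atom chain, `C[CH+:3][NH:5][CH2-:9]`, drawn with a positive charge on C3 and a negative charge on C9. So C6 has to let go of both ring neighbours: C3-C6 breaks and C9-C6 breaks, and all four ring atoms take part in the transition state.

What would one expect from these drawings alone? The forecaster reasoned that two carbon-carbon bonds are given up with scant new bonding in return, so the barrier should be high. It reasoned that the charged chain plus carbon monoxide should lie above the closed ketone in energy, so the transition state should come late and look like the separating fragments. The forecaster argued that the two bonds should behave differently. It thought that C3 could carry growing positive charge with help from its methyl group and the lone pair on N5. It thought that the methylene C9 would take up negative charge poorly. The forecaster concluded that C3-C6 should give way before C9-C6, and that the path would run in two stages, ring opening and then release of carbon monoxide.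

Now walk the path. Two conventions come beforehand: energies are given in electronic energy at B3LYP-D3(BJ)/def2-SVP in the gas phase, unless something else is named, and a barrier is counted from the minimum at the reactant end of the path; and by bond order is meant the Wiberg bond order in the IAO basis.

The thing to watch at the start of the bond-changing stretch is how the two bonds from C6 stand side by side. There, 1% into the stretch of the path in which the bonds change, the electronic energy at B3LYP-D3(BJ)/def2-SVP in the gas phase stands at 10.7 kcal/mol above the minimum at the reactant end of the path; C3-C6 is 1.63 Å long (bond order 0.89), C9-C6 is 1.63 Å long (0.90).

Next comes the top of the path. For it the calculation gives a 39.2 kcal/mol barrier in electronic energy above the minimum at the reactant end of the path at B3LYP-D3(BJ)/def2-SVP in the gas phase, and a single-point energy on the same geometry gives a 43.8 kcal/mol barrier in electronic energy above the minimum at the reactant end of the path at ωB97M-V/def2-TZVP//B3LYP-D3(BJ)/def2-SVP in the gas phase. On the height, the blind forecast of 55.0 kcal/mol for the barrier in electronic energy above the minimum at the reactant end of the path at B3LYP-D3(BJ)/def2-SVP in the gas phase came out 15.8 kcal/mol too high.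

Where along the stretch does this top sit? According to the calculation, the transition state comes at 48% of the stretch of the path in which the bonds change. On its position, the blind forecast that the transition state would be late does not hold: judged by how far the bond changes have come, the transition state is central.

Which of the two bonds from C6 gives way ahead of the other? The calculation finds that C3-C6 reaches half of its change at 43% of the stretch of the path in which the bonds change, and that C9-C6 reaches half of its change at 42% of that stretch. On the sequence, the blind forecast that C3-C6 would change before C9-C6 along the path does not hold: along the path C9-C6 and C3-C6 change together. On the number of stages, the forecast that the path would run in two stages does not hold: the path runs in one stage.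

What remains is the product end, where the question is how much hold the chain still has on the departing C6 and where the energy stands. By the calculation, 99% into the stretch of the path in which the bonds change, the electronic energy at B3LYP-D3(BJ)/def2-SVP in the gas phase stands at 30.1 kcal/mol above the minimum at the reactant end of the path; C3-C6 is 2.67 Å long (bond order 0.09), C9-C6 is 2.78 Å long (0.08).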